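Bonds come first. The step is `C[C:5]1(C)[O:9][CH:7]=[C:6]1C1CC1>>C[C:5](C)=[C:6](C1CC1)[CH:7]=[O:9]`. O9-C5 has to break, and no new pair of atoms gets joined. The ring in the reactant has four atoms: C5, O9, C7 and C6. C5 carries two methyl groups, C6 carries the cyclopropyl group, and C7 carries one hydrogen. With O9-C5 broken, the ring is open and the four atoms form a chain. Now I settle the valences. O9-C7 rises to a double bond. C6-C5 rises to a double bond. C7-C6 drops to a single bond. I check the substituents. C5 keeps its two methyl groups. C6 keeps the cyclopropyl group, whose three-membered ring stays as drawn. O9 ends the chain as a carbonyl oxygen.

As drawn, from left to right, this step is a four-electron ring opening of a 2H-oxete.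

The structures are settled, so I turn to energies. I work with one set of geometries: the saddle point and the minima on both sides were optimised at B3LYP-D3(BJ)/def2-SVP, and every other level is a single point on those geometries. Two things are open. How high is the barrier at each level? And how far does the reaction energy differ from level to level?

The level here is B3LYP-D3(BJ)/def2-SVP in the gas phase and the kind of energy electronic energy, save where another is named; a barrier is measured from the reactant at its lowest located minimum. I begin at the geometry's own level. The calculation gives a barrier of 25.6 kcal/mol above the reactant at its lowest located minimum, in electronic energy at B3LYP-D3(BJ)/def2-SVP in the gas phase. For the step from left to right I write down a reaction energy between the reactant and the product, each at its lowest located minimum, in electronic energy at B3LYP-D3(BJ)/def2-SVP in the gas phase that comes to -22.3 kcal/mol.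

Now the single points. Two levels keep the basis set of the geometry's level, and I take them one functional after the other. I start with the first of them. This single point yields a barrier of 29.5 kcal/mol above the reactant at its lowest located minimum, in electronic energy at PBE0-D3(BJ)/def2-SVP//B3LYP-D3(BJ)/def2-SVP in the gas phase. Its energy for the whole step is a reaction energy between the reactant and the product, each at its lowest located minimum, in electronic energy at PBE0-D3(BJ)/def2-SVP//B3LYP-D3(BJ)/def2-SVP in the gas phase that comes to -18.0 kcal/mol. Going from B3LYP-D3(BJ)/def2-SVP to PBE0-D3(BJ)/def2-SVP//B3LYP-D3(BJ)/def2-SVP, in electronic energy in the gas phase, raises the barrier, counted from the reactant at its lowest located minimum, by 3.9 kcal/mol.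

I move on to the second. Here I find a barrier of 30.7 kcal/mol above the reactant at its lowest located minimum, in electronic energy at ωB97X-D/def2-SVP//B3LYP-D3(BJ)/def2-SVP in the gas phase. Beside it I set a reaction energy between the reactant and the product, each at its lowest located minimum, in electronic energy at ωB97X-D/def2-SVP//B3LYP-D3(BJ)/def2-SVP in the gas phase that comes to -18.7 kcal/mol. Going from B3LYP-D3(BJ)/def2-SVP to ωB97X-D/def2-SVP//B3LYP-D3(BJ)/def2-SVP, in electronic energy in the gas phase, raises the barrier, counted from the reactant at its lowest located minimum, by 5.1 kcal/mol.

Two levels remain, and each brings its own basis set. I take the first of these next. The saddle point then stands at a barrier of 29.2 kcal/mol above the reactant at its lowest located minimum, in electronic energy at ωB97M-V/def2-TZVP//B3LYP-D3(BJ)/def2-SVP in the gas phase. The product side comes with a reaction energy between the reactant and the product, each at its lowest located minimum, in electronic energy at ωB97M-V/def2-TZVP//B3LYP-D3(BJ)/def2-SVP in the gas phase that comes to -18.4 kcal/mol. Going from B3LYP-D3(BJ)/def2-SVP to ωB97M-V/def2-TZVP//B3LYP-D3(BJ)/def2-SVP, in electronic energy in the gas phase, raises the barrier, counted from the reactant at its lowest located minimum, by 3.6 kcal/mol.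

One single point is left. On the same structures I get a barrier of 31.5 kcal/mol above the reactant at its lowest located minimum, in electronic energy at M06-2X/6-311+G(d,p)//B3LYP-D3(BJ)/def2-SVP in the gas phase. I record a reaction energy between the reactant and the product, each at its lowest located minimum, in electronic energy at M06-2X/6-311+G(d,p)//B3LYP-D3(BJ)/def2-SVP in the gas phase that comes to -19.3 kcal/mol. Going from B3LYP-D3(BJ)/def2-SVP to M06-2X/6-311+G(d,p)//B3LYP-D3(BJ)/def2-SVP, in electronic energy in the gas phase, raises the barrier, counted from the reactant at its lowest located minimum, by 5.9 kcal/mol.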